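The bonds to be made and broken are read from the labelled reaction `C/[N:9]=[C:6](N)/[C:7](C)=[CH:1]/N>>C[N:9]1[C:6](N)=[C:7](C)[C@H:1]1N`. What is called its class here: steps of two public data sets, computed anew, whose bonds form, break and change in order between the same elements and in the same pattern as this one's. The reactant is an open chain whose backbone runs N9, C6, C7, C1, with double bonds drawn at C6-N9 and C7-C1 and a single bond drawn at C6-C7. Each backbone atom carries one group beyond the chain: a methyl group on N9, an amino group on C6, a methyl group on C7 and an amino group on C1. C1 also carries the one hydrogen on the backbone. N9 and C1 are the two ends of the backbone, and in the reactant they share no bond. One bond has to be made, C1-N9, and it joins those two ends. No bond has to be broken outright, and no atom or group changes its place: the reactant and the product are isomers. The other three bonds change in order alone. C7-C1 drops to a single bond, C6-N9 drops to a single bond, and C6-C7 rises to a double bond. At the saddle point the reacting atoms form a ring of four atoms. The product is a four-membered ring in which N9 bears its methyl group, C6 its amino group, C7 its methyl group and C1 its amino group and hydrogen, C1 being drawn as a stereocentre. Electronic energies in the gas phase, barriers from the minimum at the reactant end of the path; both levels on geometries from B3LYP-D3(BJ)/def2-SVP. -1.8 kcal/mol: by so much this step's barrier moves from M06-2X/def2-TZVP, 39.1 kcal/mol, to ωB97M-V/def2-TZVP, 37.3 kcal/mol. In its class, 261 steps computed alike, the same change comes to -1.6 kcal/mol in the median and to between -2.2 kcal/mol and -1.2 kcal/mol in eight of ten: this step lies inside that span. Add the class's median to a barrier at M06-2X/def2-TZVP: in eight of ten or more of these steps the sum lay within 0.6 kcal/mol of the barrier at ωB97M-V/def2-TZVP; on a next step of the class allow for as much. On this step itself 39.1 kcal/mol with the median added gives 37.5 kcal/mol, 0.2 kcal/mol from the 37.3 kcal/mol at ωB97M-V/def2-TZVP: within that allowance; with nothing added the two barriers lie 1.8 kcal/mol apart; this step is itself among the 261 steps counted.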